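`C=C/[CH:9]=[N+:3](/C)[O-:8].C[C:4](C(F)(F)F)=[CH2:7]>>C=C[C@@H:9]1[N:3](C)[O:8][C@@:4](C)(C(F)(F)F)[CH2:7]1`

`C=C/[CH:9]=[N+:3](/C)[O-:8].C[C:4](CO)=[CH2:7]>>C=C[C@@H:9]1[N:3](C)[O:8][C@@:4](C)(CO)[CH2:7]1`

The pair shown is made of two reactions of a single class: each time, from left to right as drawn, a 1,3-dipolar cycloaddition of a nitrone to an alkene.

One swap separates the drawings: C4 carries a trifluoromethyl group in the trifluoromethyl member and a hydroxymethyl group in the hydroxymethyl member. Left-hand side, both members: two separate molecules. One is the nitrone, with N3 double-bonded to C9 and singly bonded to O8, a formal plus on N3, a formal minus on O8, a methyl group on N3 and a vinyl group on C9. The other is the alkene, with C4 double-bonded to the methylene end C7 and a methyl group on C4 beside the swapped group. Right-hand side, both members: one molecule, a ring of five atoms running N3, O8, C4, C7, C9, with no formal charges. For both members, C9-C7 forms and O8-C4 forms. C9-N3 drops to a single bond, and C7-C4 drops to a single bond. Now the swapped group: it stands directly on C4 on each side, and C4 is an atom whose bonds change. On the right-hand side C4 is a ring carbon bonded to O8 and C7, with the group outside the ring. The group's carbon is the atom bonded to C4; its fluorines, or its hydroxyl oxygen, hang on that carbon.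

Either member's reaction energy is a difference between the separate, relaxed molecules of the two sides: right-hand side less left-hand side; what is compared throughout is the electronic reaction energy in the gas phase; structures are not part of the comparison: reactants and products are those optimised at B3LYP-D3(BJ)/def2-SVP for both levels; two reaction energies within 1.0 kcal/mol of each other are too close to call; otherwise the more negative one is named as the lower.

For the reaction energy at B3LYP/def2-SVP the calculation returns -19.3 kcal/mol for the trifluoromethyl member and -21.1 kcal/mol for the hydroxymethyl member, so that the hydroxymethyl member lies 1.8 kcal/mol lower.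

The trifluoromethyl member's reaction energy at B3LYP-D3(BJ)/def2-SVP amounts to -26.6 kcal/mol, the hydroxymethyl member's to -28.3 kcal/mol: the hydroxymethyl member is lower in reaction energy by 1.7 kcal/mol.

The difference, the hydroxymethyl member's reaction energy less the trifluoromethyl member's, is what a formal exchange would cost or give: the hydroxymethyl member's reaction forwards together with the trifluoromethyl member's backwards.

Putting B3LYP-D3(BJ)/def2-SVP in place of B3LYP/def2-SVP shifts the trifluoromethyl member's reaction energy by -7.3 kcal/mol and the hydroxymethyl member's by -7.2 kcal/mol; the difference reads -1.8 kcal/mol at B3LYP/def2-SVP and -1.7 kcal/mol at B3LYP-D3(BJ)/def2-SVP and so changes by 0.1 kcal/mol.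

For this class the count runs over 542 pairs, which draw on 654 reactions: a pair's difference changes by a median of 0.6 kcal/mol, against 7.2 kcal/mol for a reaction energy alone, both as sizes; in eight pairs out of ten the change is 1.2 kcal/mol or less; a lower member is named at B3LYP/def2-SVP in 382 pairs; at B3LYP-D3(BJ)/def2-SVP that member stays lower in 344, gives way in 2, and the call is too close in 36; the pairs counted for the class include this pair.

Looking ahead to the next pair of this class, the difference at B3LYP-D3(BJ)/def2-SVP can be put equal to the one at B3LYP/def2-SVP, a rule that is off by 1.2 kcal/mol or less eight times out of ten; of the 382 ranked pairs the ranking survives in 344; one reaction energy alone shifts by 7.2 kcal/mol in the median, at least double the 0.6 kcal/mol of a difference; agreement between the two settings is counted; the accuracy of either level is a separate matter.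

The rule, applied to this pair, misses by 0.1 kcal/mol, within the 1.2 kcal/mol allowed; the hydroxymethyl member stays the lower member, at B3LYP/def2-SVP and at B3LYP-D3(BJ)/def2-SVP.

How often such an estimate holds was counted on some computed cases of the class; for further cases it may hold less often.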